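`CC(C)/[CH:4]=[S+:5]/[O-:7].C/[CH:6]=[CH:3]/C(F)(F)F`

Five atoms, C4, S5 and O7 of the sulfine and C3 and C6 of the alkene, make up the ring in which the bonds change, in the exo transition state of `CC(C)/[CH:4]=[S+:5]/[O-:7].C/[CH:6]=[CH:3]/C(F)(F)F>>CC(C)[C@H:4]1[S:5][O:7][C@H:6](C)[C@H:3]1C(F)(F)F`. Endo and exo go by the alkene's methyl group here, and not by its trifluoromethyl group. The step drawn here, read from left to right, is a 1,3-dipolar cycloaddition of a sulfine (a thiocarbonyl oxide) to an alkene. The isopropyl group stands on C4, the trifluoromethyl group on C3 and the methyl group on C6. C4-C3 and O7-C6 are the two new bonds, and they close a ring of five atoms with S5 bound to O7. C4-S5 drops to a single bond, and C3-C6 drops to a single bond. How high is the saddle point that lies between these structures? From which starting point is that height counted? What becomes of the number when the level of theory or the medium is changed?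

Unless something else is named, an energy here is an electronic energy at ωB97M-V/def2-TZVP on geometries from B3LYP-D3(BJ)/def2-SVP in the gas phase, and a barrier is counted from the separated molecules. On this convention the step has a 17.9 kcal/mol barrier in electronic energy above the separated molecules at ωB97M-V/def2-TZVP//B3LYP-D3(BJ)/def2-SVP in the gas phase. The same saddle point also carries a 23.7 kcal/mol barrier in electronic energy above the complex of the two partners at ωB97M-V/def2-TZVP//B3LYP-D3(BJ)/def2-SVP in the gas phase. How far apart do the two zeros lie? Counted from the complex of the two partners the barrier in electronic energy at B3LYP-D3(BJ)/def2-SVP in the gas phase is 10.0 kcal/mol higher than counted from the separated molecules. Keep basis-set superposition in mind: with a double-zeta basis, partners that sit close use each other's basis functions, so the complex and the saddle point both come out a few kcal/mol too low relative to the separated molecules.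

What happens to the barrier when the geometries stay in place and the level of the energy is exchanged? With the saddle point and the minima on both sides kept as optimised at B3LYP-D3(BJ)/def2-SVP, the barrier in electronic energy above the separated molecules in the gas phase comes to 5.5 kcal/mol at B3LYP-D3(BJ)/def2-SVP, 16.4 kcal/mol at B3LYP/6-31G(d), 17.9 kcal/mol at M06-2X/def2-TZVP, 14.8 kcal/mol at ωB97X-D/6-311+G(d,p) and 17.9 kcal/mol at ωB97M-V/def2-TZVP. Each of the other levels can also be set against the level of the geometries. Going from B3LYP-D3(BJ)/def2-SVP to B3LYP/6-31G(d)//B3LYP-D3(BJ)/def2-SVP, in electronic energy in the gas phase, raises the barrier, counted from the separated molecules, by 10.9 kcal/mol. Next, going from B3LYP-D3(BJ)/def2-SVP to M06-2X/def2-TZVP//B3LYP-D3(BJ)/def2-SVP, in electronic energy in the gas phase, raises the barrier, counted from the separated molecules, by 12.4 kcal/mol. Likewise, going from B3LYP-D3(BJ)/def2-SVP to ωB97X-D/6-311+G(d,p)//B3LYP-D3(BJ)/def2-SVP, in electronic energy in the gas phase, raises the barrier, counted from the separated molecules, by 9.3 kcal/mol.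

A continuum around the molecules is the last variation, and two media with two models each are available. For the first medium, going from the gas phase to a conductor-like polarizable continuum model of acetonitrile at B3LYP-D3(BJ)/def2-SVP, in electronic energy, raises the barrier, counted from the separated molecules, by 3.1 kcal/mol, and going from the gas phase to the SMD (solvation model based on density) continuum model of acetonitrile at B3LYP-D3(BJ)/def2-SVP, in electronic energy, raises the barrier, counted from the separated molecules, by 2.8 kcal/mol. For the second medium, going from the gas phase to a conductor-like polarizable continuum model of toluene at B3LYP-D3(BJ)/def2-SVP, in electronic energy, raises the barrier, counted from the separated molecules, by 1.7 kcal/mol, and going from the gas phase to the SMD (solvation model based on density) continuum model of toluene at B3LYP-D3(BJ)/def2-SVP, in electronic energy, raises the barrier, counted from the separated molecules, by 2.2 kcal/mol.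

The path ends at the saturated ring `CC(C)[C@H]1SO[C@H](C)[C@H]1C(F)(F)F`. The step has a reaction energy in electronic energy between the minima at the two ends of the path at B3LYP-D3(BJ)/def2-SVP in the gas phase that comes to -32.1 kcal/mol. The step has a reaction energy in electronic energy between the minima at the two ends of the path at ωB97M-V/def2-TZVP//B3LYP-D3(BJ)/def2-SVP in the gas phase that comes to -26.5 kcal/mol.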